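Which bonds have to be made and broken in this reaction, `CC[C:8](C)=[C:5]=O.CC[C:4](C)=[C:6]=O>>CC[C@@:8]1(C)[C:5](=O)[C@@:4](C)(CC)[C:6]1=O`, and where does its barrier stand?

The step drawn here, read from left to right, is a [2+2] cycloaddition of two ketenes to a cyclobutane-1,3-dione.

Two bonds have to be made, C8-C6 and C5-C4, and none is broken outright. The double bonds C8-C5 and C4-C6 each drop to a single bond.

Now look at the two molecules. They are the same ketene, drawn twice with different labels. In the one, C8 carries a methyl group and an ethyl group and is double-bonded to C5, and C5 has an oxygen attached by a double bond. In the other, C4 carries a methyl group and an ethyl group and is double-bonded to C6, and C6 has its own oxygen attached in the same way. None of C8, C5, C4 and C6 bears a hydrogen.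

Each new bond links the two molecules. C8-C6 joins the alkyl-bearing carbon of the one to the oxygen-bearing carbon of the other, and C5-C4 joins the oxygen-bearing carbon of the one to the alkyl-bearing carbon of the other.

What is new in the product is a four-membered carbon ring in which C5 and C6, each still bearing its oxygen as a ketone carbonyl group, alternate with C8 and C4, each now a stereocentre bearing a methyl group, an ethyl group and two ring bonds.

Gas phase, electronic energies, barriers from the separated molecules; the geometries come from B3LYP-D3(BJ)/def2-SVP. The barrier of this step: 19.9 kcal/mol at M06-2X/def2-TZVP; 18.7 kcal/mol at ωB97M-V/def2-TZVP; the move, -1.2 kcal/mol. For that change the class's median is -0.4 kcal/mol over 99 steps computed alike; eight of ten lie between -1.3 kcal/mol and +0.2 kcal/mol; this step lies inside that span. Between M06-2X/def2-TZVP and ωB97M-V/def2-TZVP the class's median move is small, -0.4 kcal/mol: on a next step of this class computed alike it is the allowance that counts: 0.9 kcal/mol around the barrier at M06-2X/def2-TZVP with the median added, as in eight of ten or more of these steps. For this step the sum is 19.5 kcal/mol and the barrier at ωB97M-V/def2-TZVP 18.7 kcal/mol: 0.8 kcal/mol apart, within the allowance; without the median added the miss is 1.2 kcal/mol; this step is itself among the 99 steps counted.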